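`COC[C:6]1=[C:1](C(F)(F)F)[C@@H:7]2CC[C@H:8]1[C:9]2=[O:4]`

When the carbonyl carbon C9 leaves this bridged ketone, do C7-C9 and C8-C9 break in one concerted motion, or does one bond go well before the other?

The reaction as drawn is `COC[C:6]1=[C:1](C(F)(F)F)[C@@H:7]2CC[C@H:8]1[C:9]2=[O:4]>>COC[C:6]1=[CH:8]CC[CH:7]=[C:1]1C(F)(F)F.[C-:9]#[O+:4]`. As drawn, from left to right, this step is a cheletropic loss of carbon monoxide from a cyclic ketone to a diene.

Start with the reactant. C9 carries O4 and bridges the two ring-junction carbons, C7 and C8. C7 is bonded to C1 and C8 to C6, and C1 and C6 share the double bond. C1 bears the trifluoromethyl group and C6 the methoxymethyl group. Two methylene groups link C7 and C8 on the other side. The organic product is a six-membered carbon ring with two double bonds.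

Two bonds break, C7-C9 and C8-C9, and O4 leaves with C9. In the same step C7-C1 rises to a double bond and C6-C8 rises to a double bond, C9-O4 rises to a triple bond, and C1-C6 drops to a single bond.

The two ends of the old double bond carry different groups, which raises the question. Does the bond on the trifluoromethyl side run ahead of the one on the methoxymethyl side, or the reverse? Throughout, by bond order is meant the Wiberg bond order in the IAO basis, by charge the IAO charge, at B3LYP-D3(BJ)/def2-SVP.

The path begins with C7-C9 at 1.55 Å at the reactant end of the path and C8-C9 at 1.55 Å. The saddle point has 2.09 Å for C7-C9 and 2.11 Å for C8-C9 at the transition state. The bond order of C7-C9 at the transition state, 0.40, and that of C8-C9, 0.39, are about the same. At the transition state, C8-C9 and C7-C9 are about equally far along, and along the path C8-C9 and C7-C9 change together, with a synchronicity of 0.98 at the transition state. Along the path the bonds change in one stage.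

How far along is the rest of the molecule at that point? In the ring, the calculation has a C7-C1 bond order of 1.36 at the transition state and a C6-C8 bond order of 1.38, next to a C1-C6 bond order of 1.34. The departing carbonyl group shows a C9-O4 bond order of 2.25.

Where does this structure lie between reactant and product? On average the two breaking bonds stand at 57% of their change in bond order, and this is a central transition state.

Which way does charge move as the two bonds stretch? The bridge has C9 with a charge of 0.40 e at the reactant end of the path, then C9 with a charge of 0.20 e at the transition state. On the ring side stands C7 with a charge of -0.16 e at the reactant end of the path, then C7 with a charge of -0.10 e at the transition state. The other junction has C8 with a charge of -0.16 e at the reactant end of the path, then C8 with a charge of -0.12 e at the transition state.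

Two questions remain: how high is the climb, and where does the step end? Here, unless something else is named, barriers are counted from the minimum at the reactant end of the path and given in free energy (low modes after Grimme, 1 atm), in the gas phase, at PBE0-D3(BJ)/def2-TZVP//B3LYP-D3(BJ)/def2-SVP. The calculation puts the step at a 35.3 kcal/mol barrier in free energy (low modes after Grimme, 1 atm) above the minimum at the reactant end of the path at PBE0-D3(BJ)/def2-TZVP//B3LYP-D3(BJ)/def2-SVP in the gas phase. It closes with a reaction energy that comes to 9.4 kcal/mol in free energy (low modes after Grimme, 1 atm) between the minima at the two ends of the path at PBE0-D3(BJ)/def2-TZVP//B3LYP-D3(BJ)/def2-SVP in the gas phase. For steps of this kind the more reliable ωB97M-V/def2-TZVP puts the reaction energy about 11 kcal/mol lower than PBE0-D3(BJ)/def2-TZVP does, which would make it about -2 kcal/mol in free energy for this step. In free energy the path therefore ends below its start, not above.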